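`C[N+:8](C)([O-:2])[CH2:5][C:4]#[C:7]c1ccc(Br)cc1`

Read the left side with me. Look at N8: you see two methyl groups on it, a formal positive charge, and the oxygen O2 with a formal negative charge. The fourth substituent on N8 is the methylene C5. Next to C5 stands C4, one end of a triple bond, and the other end of that triple bond, C7, carries a bromophenyl ring. Now take the whole step as drawn: `C[N+:8](C)([O-:2])[CH2:5][C:4]#[C:7]c1ccc(Br)cc1>>C[N:8](C)[O:2][C:7](c1ccc(Br)cc1)=[C:4]=[CH2:5]`. The step drawn here, read from left to right, is a [2,3] shift of propargylamine N-oxides to O-allenyl hydroxylamines.

What has to change between the two sides? Compare them atom by atom. On the right, O2 sits on C7, and N8 has kept O2 but lost C5. So C7-O2 forms and C5-N8 breaks. C4-C5 rises to a double bond. C7-C4, triple on the left, is a double bond on the right. And the formal charges on N8 and O2? They are gone on the right.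

The saddle point of this step and the minima on both sides were optimised at B3LYP-D3(BJ)/def2-SVP in gas phase. Every other level you meet in this case is a single point on those geometries. So three questions are open for you. How high is the barrier? How much does that number differ from one level to the next? And what is the reaction energy? Here the level is B3LYP-D3(BJ)/def2-SVP in the gas phase, energies are told in electronic energy and a barrier is measured from the reactant at its lowest located minimum, save where something else is named.

Take the levels one change at a time. What does a change of basis set alone do to the barrier? In the calculation, with B3LYP-D3(BJ)/def2-SVP as the reference, B3LYP-D3(BJ)/def2-TZVP//B3LYP-D3(BJ)/def2-SVP gives a barrier, counted from the reactant at its lowest located minimum, that is 3.6 kcal/mol higher, in electronic energy in the gas phase. And a change of functional on that basis set? As computed, with B3LYP-D3(BJ)/def2-SVP as the reference, ωB97X-D/def2-TZVP//B3LYP-D3(BJ)/def2-SVP gives a barrier, counted from the reactant at its lowest located minimum, that is 9.4 kcal/mol higher, in electronic energy in the gas phase.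

Now for the barriers themselves, in the same order of levels. How high is the saddle point at each one? In the calculation, on the geometries optimised at B3LYP-D3(BJ)/def2-SVP, the saddle point's and those of the minima on both sides, the barrier in electronic energy above the reactant at its lowest located minimum in the gas phase comes to 12.4 kcal/mol at B3LYP-D3(BJ)/def2-SVP, 16.0 kcal/mol at B3LYP-D3(BJ)/def2-TZVP and 21.8 kcal/mol at ωB97X-D/def2-TZVP.

Turn now to the two ends of the path, the reactant on the left and the product on the right. Between those two minima you find a -19.5 kcal/mol reaction energy in electronic energy between the reactant and the product, each at its lowest located minimum at B3LYP-D3(BJ)/def2-SVP in the gas phase. The next level in our order gives a -13.4 kcal/mol reaction energy in electronic energy between the reactant and the product, each at its lowest located minimum at B3LYP-D3(BJ)/def2-TZVP//B3LYP-D3(BJ)/def2-SVP in the gas phase. The last one gives a -13.1 kcal/mol reaction energy in electronic energy between the reactant and the product, each at its lowest located minimum at ωB97X-D/def2-TZVP//B3LYP-D3(BJ)/def2-SVP in the gas phase.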